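What could the forecaster see, and what could it not? It had the structures, the bonds that change, the level and the medium, and it had no number from the calculation. The structures come to this: `CC[S+:8]([CH2:5][CH3:1])[CH-:2]c1ccccc1F>>[CH2:1]=[CH2:5].CC[S:8][CH2:2]c1ccccc1F`. As drawn, from left to right, this step is an alpha',beta elimination of a free sulfonium ylide over five centres, the ylide carbon taking the beta hydrogen, giving an alkene and a sulfide.

What can be read from the drawing alone? S8 bears a formal positive charge and C2 a formal negative one. C2 carries the ring with its ortho fluorine. C5 and C1 make up one ethyl group on S8, with H1 on C1. H1-C2 forms, H1-C1 breaks and C5-S8 breaks, while C1-C5 rises to a double bond.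

The drawing holds no height and no distance, so those had to be reasoned out. The forecaster reasoned that C2 would be a weak base because the ring and its fluorine would spread the charge. It expected H1 to be an ordinary unactivated alkyl hydrogen. The forecaster concluded that the proton transfer would not come easily, and it inferred its barrier from that difficulty. It reasoned that a downhill reaction would pull the transition state away from the product side. The forecaster argued that the weak base and the strong carbon-hydrogen bond would push the proton transfer to an advanced stage. The forecaster pictured H1 roughly midway between C1 and C2. It concluded that the transition state would be central.

What has to be known, then? The height of the climb comes before anything else. The level is M06-2X/def2-TZVP//B3LYP-D3(BJ)/def2-SVP in the gas phase, the energies are given in free energy (low modes after Grimme, 1 M) and a barrier is counted from the minimum at the reactant end of the path, unless something else is named. On the geometries optimised at B3LYP-D3(BJ)/def2-SVP, the saddle point's and those of the minima on both sides, the barrier in free energy (low modes after Grimme, 1 M) above the minimum at the reactant end of the path in the gas phase comes to 10.4 kcal/mol at B3LYP-D3(BJ)/def2-SVP, 12.0 kcal/mol at B3LYP/6-31G(d), 19.9 kcal/mol at ωB97M-V/def2-TZVP, 19.5 kcal/mol at ωB97X-D/def2-TZVP and 18.9 kcal/mol at M06-2X/def2-TZVP. The blind forecast of 27.0 kcal/mol for the barrier in free energy (low modes after Grimme, 1 M) above the minimum at the reactant end of the path at M06-2X/def2-TZVP//B3LYP-D3(BJ)/def2-SVP in the gas phase was 8.1 kcal/mol too high.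

Where do the two ends of the path stand relative to each other? The step has a reaction energy of -23.4 kcal/mol at M06-2X/def2-TZVP//B3LYP-D3(BJ)/def2-SVP in the gas phase, in free energy (low modes after Grimme, 1 M), between the minima at the two ends of the path.

Does a continuum medium alter the climb? At B3LYP-D3(BJ)/def2-SVP, in electronic energy, the SMD (solvation model based on density) continuum model of acetonitrile in place of the gas phase raises the barrier, counted from the reactant at its lowest located minimum, by 3.5 kcal/mol. At B3LYP-D3(BJ)/def2-SVP, in electronic energy, the SMD (solvation model based on density) continuum model of toluene in place of the gas phase raises the barrier, counted from the reactant at its lowest located minimum, by 1.5 kcal/mol.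

Is the saddle point a true one, and what moves in it? The calculation finds a single imaginary frequency of 574i cm-1, and the path runs in one stage. H1-C2 makes up 68% of the stretching of the three forming and breaking bonds in the imaginary mode, and H1-C1 makes up 28% of the stretching of the three forming and breaking bonds in the imaginary mode.

Where, then, does the hydrogen stand? Take the bond it is leaving. The optimised structures have H1-C1 measuring 1.10 Å at the reactant end of the path and H1-C1 measuring 1.24 Å at the transition state. The forecast of 1.38 Å for H1-C1 was 0.14 Å too long.

The bond on the receiving side needs the same check. Here the structures have H1-C2 measuring 1.10 Å at the product end of the path and H1-C2 measuring 1.62 Å at the transition state. The forecast of 1.40 Å for H1-C2 was 0.22 Å too short.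

And the sulfur side of the molecule? The computed geometry has C5-S8 measuring 1.88 Å at the reactant end of the path and C5-S8 measuring 2.45 Å at the transition state.

Lengths alone leave open how the electrons have moved, so a further measure is needed. Charges are IAO charges and bond orders are Wiberg bond orders in the IAO basis, at B3LYP-D3(BJ)/def2-SVP. The computed charges pair S8 with a charge of 0.72 e at the reactant end of the path with S8 with a charge of 0.38 e at the transition state. Beside them stand C2 with a charge of -0.59 e at the reactant end of the path and C2 with a charge of -0.42 e at the transition state.

How far has each bond come? The saddle point carries a bond order of 0.29 for H1-C2, a bond order of 0.64 for H1-C1 and a bond order of 0.37 for C5-S8. H1-C2 stands at 30% of its change in bond order. H1-C1 stands at 33% of its change in bond order. C5-S8 stands at 56% of its change in bond order. The three forming and breaking bonds have made 40% of their change in bond order on average.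

That leaves the look of the transition state as a whole. The blind forecast that the transition state would be central does not hold: the transition state is early.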